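The bonds in play appear in this step: `[Au+:2]<-1(<-[C:3]2N(c3c(cc(cc3C)C)C)CCN2c2c(cc(cc2C)C)C)<-[C:4](#[CH:1]1)CN[C:5](=[O:6])/C(=C/C(=O)c1ccc(cc1)N1CCCC1)O>>[Au:2](/[CH:1]=[C:4]1/[O:6][C:5](/C(=C/C(=O)c2ccc(cc2)N2CCCC2)O)=[NH+]C1)<-[C:3]1N(c2c(cc(C)cc2C)C)CCN1c1c(cc(cc1C)C)C`. By the drawing, C4-O6 forms while Au2-C4 breaks. The step is the attack of an amide oxygen on an alkyne bound to gold. Au2 holds the alkyne C1-C4 side-on; C1 carries one hydrogen, and C4 carries the methylene that leads through the amide nitrogen to C5, the carbon that holds O6. OrbMol v2 (a neural network potential) supplied both geometries and energies. Attack at C4 builds a five-membered ring of O6, C5, the nitrogen, the methylene and C4, while an enol on C5 runs on to a ketone and an aryl ring bearing a pyrrolidine. At the start Au2 carries a dimesityl imidazolidinylidene carbene. The whole bears a single positive charge overall, and the counterion was left out.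

The forecaster saw the drawing, the kind of step, the method and a note on the starting form, but no number. The forecaster pictured the cationic gold holding the alkyne a little nearer C1 than C4, with the saturated carbene tempering the metal's pull and its mesityl wings lying away from the closing site. It judged that the short tether placed O6 well for a five-membered exo closure, at the cost of bending the chain and sliding the metal toward C1. The amide nitrogen was taken to make O6 a good nucleophile, and the enol, linked through to the ketone and the electron-rich aryl ring, to temper that donation without suppressing it. With the positive charge simply moving from the metal fragment onto the ring, no charge separation arose, and the forecaster therefore looked for a modest barrier. The forecaster reasoned that exchanging a pi bond for a carbon-oxygen sigma bond, and gaining a strong gold-vinyl bond, promised a downhill step, though losing the cation's strong hold on the alkyne took back part of the gain. A downhill step with a small barrier suggested an early saddle point, with C4-O6 still long and Au2-C4 already stretched, as slippage was thought to run ahead of bond formation.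

The geometry comes first. C4-O6 is 2.06 Å at the top of the barrier and 1.47 Å in the final form. The forecast of 2.05 Å for C4-O6 at the transition state was 0.01 Å too short. In the starting form Au2-C4 is 2.25 Å, at the top of the barrier 2.62 Å, in the final form 2.92 Å. The guess for Au2-C4 at the transition state, 2.55 Å, proved 0.07 Å too short. Au2-C1 passes from 2.22 Å through 2.10 Å at the top of the barrier to 2.04 Å. In the starting form C1-C4 is 1.22 Å, at the top of the barrier 1.25 Å, in the final form 1.31 Å. O6-C5 goes from 1.21 Å through 1.23 Å at the top of the barrier to 1.28 Å. OrbMol v2 was fitted to ωB97M-V/def2-TZVPD; a small network taught at that level on like steps corrected its electronic energies. The angle C3-Au2-C1 is 174° both at the top of the barrier and in the final form. Energies are gas-phase electronic energy, counted from the first minimum, except where stated. The path makes a climb of 15.7 kcal/mol in electronic energy to the saddle point. One initial conformer underlies the barrier. The guess for the barrier in electronic energy, 11.0 kcal/mol, lay 4.7 kcal/mol too low. The same saddle point carries 14.7 kcal/mol as the free energy of activation at 298 K and one atmosphere (low modes after Grimme). The thermal terms were taken from the potential without the correction. The step ends 1.8 kcal/mol above its start in electronic energy. The forecast of -13.0 kcal/mol for end minus start in electronic energy turned out 14.8 kcal/mol too low. In free energy at 298 K, end minus start is 1.4 kcal/mol. Only this step of the cycle was calculated.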